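On seeing `[H]/N=C\C(=N/[H])C(=O)O` next to `[H]/N=C1\N[C@H]1C(=O)O`, the forecaster reasoned that two things would have to go on in one step, a shift of the carboxyl carbon from one carbon to its neighbour and a closure of a nitrogen onto the carbon that the carboxyl group leaves.

My own reading of the drawn structures, with labels, from `[H]/N=[C:4]([C:1](=O)O)\[CH:3]=[N:8]/[H]>>[H]/N=[C:4]1\[NH:8][C@H:3]1[C:1](=O)O`. In the reactant C4 carries the carboxyl carbon C1 and an imine nitrogen, and C3 is double-bonded to N8. In the product C3, C4 and N8 make a three-membered ring, and the carboxyl group sits on C3. So C1-C3 forms, C4-N8 forms, and C1-C4 breaks. C3-N8 drops to a single bond. The reacting atoms C1, C3, N8 and C4 make a ring of four atoms at the saddle point.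

Now the forecaster's reasoning toward the barrier. The forecaster judged the carboxyl group a poor migrating group, since it thought the group could not bridge the two carbons cheaply. It reasoned that the imine nitrogen on C4 would pull density from the carbon that has to keep the bridging carboxyl and accept N8. The forecaster thought the N8 lone pair would help somewhat, but it expected the bending of N8 onto C4 to be geometrically demanding. From this the forecaster concluded that the barrier would lie in the range it associated with carbon-group migrations coupled to small-ring closure.

On the geometry, the forecaster pictured C1 bridging C3 and C4 close to symmetrically, and it expected both partial bonds to be stretched. It expected the breaking bond to be somewhat the longer of the two. On the position, the forecaster reasoned that the small ring with its exocyclic imine would sit above the reactant, and that the conjugation between the two imines would be given up. It inferred that the transition state should look like the product, with the ring closure expected to be developed there.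

Then the calculation, geometry before energy. The saddle point shows 1.82 Å for C1-C3 and 2.47 Å for C4-N8 and 2.17 Å for C1-C4 at the transition state. A note for later reading: the charges are IAO charges and the bond orders are of Wiberg's kind, in the IAO basis, at B3LYP-D3(BJ)/def2-SVP on the data set's geometries. On the migrating carbon's two bonds, the calculation gives a bond order of 0.48 for C1-C3 at the transition state and a bond order of 0.24 for C1-C4. On the ring closure it gives a bond order of 0.27 for C4-N8, and beside it a bond order of 1.46 for C3-N8. On how far each has come: C1-C3 has made 49% of its change in bond order, C4-N8 has made 21% of its change in bond order, and C1-C4 has made 75% of its change in bond order. For the average: the three forming and breaking bonds have made 48% of their change in bond order on average. The charges at the four reacting atoms come out as C1 with a charge of 0.49 e, C4 with a charge of 0.20 e and N8 with a charge of -0.59 e, and the calculation gives C3 with a charge of -0.01 e.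

For the energies, the convention: energies are given in electronic energy at B3LYP-D3/TZVP in the gas phase, unless something else is named, and a barrier is counted from the reactant as the data set optimised it on its own. The RGD1 data set reports no path followed from this saddle point at a DFT level; it assigned the saddle point to this reaction with a trained classifier; the energies, at B3LYP-D3/TZVP, are the set's own, and the bond orders and charges are ours, at B3LYP-D3(BJ)/def2-SVP on the set's geometries. The calculation gives a barrier in electronic energy at B3LYP-D3/TZVP in the gas phase (above the reactant as the data set optimised it on its own) that comes to 79.4 kcal/mol. Between the two sides it gives a 16.8 kcal/mol reaction energy in electronic energy at B3LYP-D3/TZVP in the gas phase (between the molecules of the two sides, each as the data set optimised it on its own). For the way back it gives a reverse barrier in electronic energy at B3LYP-D3/TZVP in the gas phase (above the product as the data set optimised it on its own) that comes to 62.6 kcal/mol.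

Verdicts, item by item. On the forming bond of the migrating carbon: the blind forecast of 1.90 Å for C1-C3 at the transition state came out 0.08 Å too long, which counts as a hit. On the breaking bond: the forecast of 1.95 Å for C1-C4 came out 0.22 Å too short. On the position of the saddle point: the blind forecast that the transition state would be late does not hold: the transition state is central. On the barrier: the blind forecast of 58.0 kcal/mol for the barrier in electronic energy at B3LYP-D3/TZVP in the gas phase (above the reactant as the data set optimised it on its own) came out 21.4 kcal/mol too low.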